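The ring of atoms in which the bonds change belongs to this reaction, `C=[C:2](O)[C:4](N)=O.C[CH:3]=[CH2:6]>>C=[C:2](O)[CH:3](C)[CH2:6][C:4](N)=O`, and at the saddle point it holds four atoms. What changes in this step is this: two carbon-carbon bonds form, a carbon-carbon bond breaks and a carbon-carbon double bond becomes a single bond; the class of this step holds steps that start from two molecules, taken from a public data set and computed anew, that share one pattern of such changes with it. For the class it counts which bonds change and which of them share an atom, nothing else in the molecules; no member has more than 10 non-hydrogen atoms. One molecule is a small amide. Its C2 carries a hydroxyl group, a double bond to a methylene end and a single bond to C4. C4 is the carbonyl carbon of the amide group and bears the carbonyl oxygen and an amino group. The other molecule is propene: C3 bears a methyl group and one hydrogen, C6 is the methylene end with two hydrogens, and a double bond joins the two. C4-C2 breaks, which parts the amide carbon from the hydroxyl-bearing carbon. C3-C2 forms, a new bond from the methyl-bearing carbon of propene to the hydroxyl-bearing carbon. C6-C4 forms, a new bond from the methylene end to the amide carbon. C3-C6 drops to a single bond. In the open-chain product the amide group stands on C6, now a methylene link, and C3 bears four single bonds: to C2, to C6, to its methyl group and to its hydrogen. The two barriers are taken from the separated molecules; one level serves throughout, B3LYP-D3(BJ)/def2-SVP in the gas phase, for geometries and harmonic frequencies too; in this class two molecules meet at the saddle point. The energy that vibrations keep at absolute zero, the zero-point energy, differs between starting point and saddle point: that difference is added to the electronic barrier. For this step the calculation gives 81.1 kcal/mol in electronic energy and 81.0 kcal/mol with zero-point energy: its correction is -0.1 kcal/mol. Over 186 counted steps of the class: a median correction of +0.9 kcal/mol, +0.1 kcal/mol to +1.5 kcal/mol for four in five; this step's correction lies under that range. Adding 0.9 kcal/mol to the electronic barrier of each of these steps gave the one with zero-point energy to within 0.8 kcal/mol in at least four cases in five: the margin to keep. For this step the sum is 82.0 kcal/mol, the computed barrier 81.0 kcal/mol: a gap of 1.0 kcal/mol, outside the margin.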